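`C/[N:3]=[C:9](\c1cc(F)cc(F)c1)[O:2][c:5]1ccccc1>>C[N:3]([C:9](c1cc(F)cc(F)c1)=[O:2])[c:5]1ccccc1`

`C/[N:3]=[C:9](\CC#N)[O:2][c:5]1ccccc1>>C[N:3]([C:9](CC#N)=[O:2])[c:5]1ccccc1`

The two reactions drawn here belong to one class: read from left to right, each is a Chapman rearrangement.

The 3,5-difluorophenyl member carries a 3,5-difluorophenyl ring on C9 where the cyanomethyl member carries a cyanomethyl group, and nothing else in the two reactants differs. Each reactant is an aryl imidate: C9 is double-bonded to N3 and singly bonded to O2, N3 bears a methyl group, and O2 bears an unsubstituted phenyl ring through its ring carbon C5. The bond changes are the same in both reactions. C5-N3 forms and C5-O2 breaks, which transfers the phenyl ring from O2 to N3. In the same step, O2-C9 rises to a double bond and C9-N3 drops to a single bond. The varied group stands on C9, an atom that neither gains nor loses a neighbour as drawn. C9 is joined directly to O2 and to N3, the two atoms that exchange C5, so the group sits next to the atoms that gain or lose a bond. In the 3,5-difluorophenyl member, a ring carbon is bonded to C9, and the two fluorine atoms stand meta to that carbon. In the cyanomethyl member, a methylene carbon is bonded to C9 and bears the cyano group. No bond within either group forms or breaks. Each product is a tertiary amide: O2 is now the carbonyl oxygen on C9, which retains the varied group, and N3 bears the methyl group and the phenyl ring.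

A barrier means, for both members, the height above the reactant at its lowest located minimum; all barriers here come from one level, B3LYP-D3(BJ)/def2-SVP, in the gas phase; gaps of 1.0 kcal/mol or less are left uncalled; no structure is optimised anew for the other kind of energy: geometries and harmonic frequencies are those of B3LYP-D3(BJ)/def2-SVP; the free energies are for 298.15 K, each molecule taken as an ideal gas at 1 atm.

In electronic energy one finds a barrier of 40.3 kcal/mol for the 3,5-difluorophenyl member and of 42.5 kcal/mol for the cyanomethyl member, a gap of 2.2 kcal/mol with the 3,5-difluorophenyl member as the lower.

For the 3,5-difluorophenyl member the barrier in free energy is 39.2 kcal/mol, for the cyanomethyl member it is 41.7 kcal/mol; the 3,5-difluorophenyl member's is the lower by 2.5 kcal/mol.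

The 3,5-difluorophenyl member's barrier moves by -1.1 kcal/mol from electronic energy to free energy, the cyanomethyl member's by -0.8 kcal/mol; the cyanomethyl member's barrier less the 3,5-difluorophenyl member's makes a gap of +2.2 kcal/mol before the change and of +2.5 kcal/mol after, a move of 0.3 kcal/mol.

Across 178 counted pairs of 132 reactions in this class, barriers move by 1.0 kcal/mol in the median, gaps by 0.5 kcal/mol, each taken without its sign; in eight of ten pairs the gap moves by 0.9 kcal/mol at most; the order that is called in electronic energy, in 99 pairs, stands in free energy in 79, is turned round in none and is too close to call in 20; the count holds this pair too.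

With a further pair of the class in view, the estimate of the gap in free energy is the gap in electronic energy, to within 0.9 kcal/mol in eight cases of ten; against a gap's 0.5 kcal/mol, a barrier's own median move is 1.0 kcal/mol: twice as much or more; what is counted is how the change of the kind of energy carries through a pair, not the error of the harmonic treatment.

This pair's gap moves by 0.3 kcal/mol, within the 0.9 kcal/mol that eight of ten keep; and the order stands: the lower barrier is the 3,5-difluorophenyl member's in electronic energy and in free energy.

How often such an estimate holds was counted on some computed cases of the class; for further cases it may hold less often.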